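`C/[N:1]=[CH:7]/O.N=[C:6]=[O:8]`

On the reacting atoms of the drawn reaction sit a methyl group at N1, a hydroxyl group and a hydrogen at C7, and at C6 a doubly bonded nitrogen that carries a hydrogen: `C/[N:1]=[CH:7]/O.N=[C:6]=[O:8]>>[H]/N=[C:6]1/[O:8][CH:7](O)[N:1]1C`. This step is classed by the bonds that change in it: a carbon-nitrogen bond forms, a carbon-oxygen bond forms, a carbon-nitrogen double bond becomes a single bond and a carbon-oxygen double bond becomes a single bond; the other members are steps that start from two molecules, taken from a public data set and computed anew, that share this pattern. The class takes in which changing bonds share an atom and leaves out all else in a structure; in size the members go up to 9 non-hydrogen atoms. In `C/[N:1]=[CH:7]/O`, N1 and C7 are joined by a double bond, and the hydroxyl oxygen stands on the carbon end of it. `N=[C:6]=[O:8]` is isocyanic acid, in which C6 carries two double bonds, one to O8 and one to the nitrogen. Two bonds form, each between the two molecules: N1-C6 joins the nitrogen of the one to the central carbon of the other, and C7-O8 joins the carbon of the one to the oxygen of the other. C6-O8 drops to a single bond, and C7-N1 drops to a single bond. At the saddle point the reacting atoms form a ring of four atoms. The product `[H]/N=[C:6]1/[O:8][CH:7](O)[N:1]1C` has a new four-membered ring, with C6 and C7 linked through N1 on one side and through O8 on the other. C6 now bears an outer double bond to the nitrogen with its hydrogen, C7 is a ring carbon with the hydroxyl group and a hydrogen, and N1 is a ring nitrogen with the methyl group. Both barriers are electronic energies in the gas phase, counted from the separated molecules, on geometries from B3LYP-D3(BJ)/def2-SVP. Between B3LYP/def2-SVP and B3LYP-D3(BJ)/def2-SVP this step's barrier moves by -4.6 kcal/mol: from 43.5 kcal/mol to 38.9 kcal/mol. In its class, 88 steps computed alike, the same change comes to -4.7 kcal/mol in the median and to between -5.9 kcal/mol and -3.9 kcal/mol in eight of ten: this step lies inside that span. For a next step of this class computed alike, add the class's median to its barrier at B3LYP/def2-SVP and allow 1.2 kcal/mol either way for the barrier at B3LYP-D3(BJ)/def2-SVP: of the steps counted, eight of ten or more bear that out. Taken as it is, this step's barrier at B3LYP/def2-SVP misses the one at B3LYP-D3(BJ)/def2-SVP by 4.6 kcal/mol; with the median added it reads 38.8 kcal/mol and misses by 0.1 kcal/mol: within the allowance. This step belongs to the 88 steps counted.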